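`c1cc(cc(C[NH:8][C@H:2]2[C@@H:9]([CH2:7][N:1]([CH2:5][CH2:6]2)[C:4]([NH:3]CC)=O)[c:10]2ccccc2)c1OC)OC(F)(F)F`

Begin with the ring C5-C6-C2-C9-C7-N1, for that is the part that moves in this molecule: `c1cc(cc(C[NH:8][C@H:2]2[C@@H:9]([CH2:7][N:1]([CH2:5][CH2:6]2)[C:4]([NH:3]CC)=O)[c:10]2ccccc2)c1OC)OC(F)(F)F`. The step is a piperidine ring passing out of its chair. You will follow that ring from its first shape to its last, and one calculation supplies every figure along the way. The neural network potential OrbMol v2 produced the energies and geometries.

What hangs on the ring? N1 carries the carbonyl carbon C4, which bears an oxygen and N3, and N3 carries an ethyl group. C2 carries N8, and N8 leads through a methylene carbon to an aromatic ring with a methoxy group and a trifluoromethoxy group. C9, the neighbour of C2, carries a phenyl ring through C10. C5, C6 and C7 are methylene carbons of the ring itself.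

The drawing fixes the configuration at C2 and C9, yet it leaves some questions open. How do those neighbouring groups stand on the ring at the start? N8 on C2 is equatorial and C10 on C9 is equatorial in the starting chair. Where does the ring go from there? The two minima are a chair and a twist-boat. How deep is the fold at each point? In the chair the total pucker of the ring is 0.55 Å, at the transition state 0.57 Å, in the twist-boat 0.77 Å. And what happens at N1, where the ring meets the carbonyl group? The sum of the three bond angles at N1 moves from about 360° through 360° at the saddle point to about 360°. What about the bond C4-N1? The departure from flat about C4-N1 is about 5° at the saddle point. The potential mimics ωB97M-V/def2-TZVPD.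

With that source named, you can turn from shape to cost. What does the step ask of the ring? Values are gas-phase electronic energy, counted from the first minimum. On its way, the ring passes through a saddle point 6.7 kcal/mol above the start. A single starting conformer lies behind the barrier. The twist-boat is held in its well by 4.8 kcal/mol for the reverse step. Where does the walk end? Counted from the start, the final form is 1.9 kcal/mol higher. The step stops before the opposite chair, which was not calculated.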